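`C[CH2:9][N+:7](=C(N)N)[O-:5]`

Three things sit on the reacting nitrogen N7 in `C[CH2:9][N+:7](=C(N)N)[O-:5]>>C[CH2:9][O:5][N:7]=C(N)N`: an ethyl group, attached through its methylene carbon C9; the oxygen O5; and, by a double bond, a carbon that bears two amino groups. This step is classed by the bonds that change in it: a carbon-oxygen bond forms and a carbon-nitrogen bond breaks; the other members are steps that start from one molecule, taken from a public data set and computed anew, that share this pattern. For the class it counts which bonds change and which of them share an atom, nothing else in the molecule; no member has more than 10 non-hydrogen atoms. The reactant is one neutral molecule with formal charges on two adjacent atoms: N7 is drawn with a positive charge and O5, bonded to N7 alone, with a negative one. C9 bears a methyl group and two hydrogens, and its one bond to an atom other than carbon or hydrogen runs to N7. The three reacting atoms form a chain, with N7 in the middle, C9 on one side and O5 on the other. Two bonds change, and both of them end at C9: C9-N7 breaks and C9-O5 forms. New in the product is the C9-O5 bond: O5 is now the oxygen of an ethoxy group, with two neighbours, C9 and N7, and with zero formal charge. N7 now bears O5 and the double bond to the carbon with the two amino groups, and it too is drawn uncharged. Both barriers are electronic energies in the gas phase, counted from the minimum at the reactant end of the path, on geometries from B3LYP-D3(BJ)/def2-SVP. This step's barrier reads 66.3 kcal/mol at M06-2X/def2-TZVP and 63.6 kcal/mol at ωB97M-V/def2-TZVP, a move by -2.7 kcal/mol. Eight of ten of the 145 steps of its class computed alike show a move between -3.2 kcal/mol and +0.1 kcal/mol, with a median of -2.1 kcal/mol: this step lies inside that span. The class moves by -2.1 kcal/mol in the median, by less than its allowance; on a single step the median may help or not; for a next step of this class computed alike, add the class's median to its barrier at M06-2X/def2-TZVP and allow 2.2 kcal/mol either way for the barrier at ωB97M-V/def2-TZVP: it held in eight of ten or more of these steps. Left as it stands, this step's 66.3 kcal/mol at M06-2X/def2-TZVP lies 2.7 kcal/mol from its barrier at ωB97M-V/def2-TZVP; the sum with the median, 64.2 kcal/mol, is 0.6 kcal/mol off, within the allowance. This step is itself among the 145 steps counted.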